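Note to self on this step. Start with what the forecaster could see: the drawn structures, the bonds that change, the level and the medium. It could see no computed number. The step as drawn is `N#C[C:9]1=[C:7](c2cc(F)cc(F)c2)[C@@H:2]2O[C@H:4]1[CH:3]=[CH:8]2>>N#C[C:9]#[C:7]c1cc(F)cc(F)c1.o1[cH:2][cH:8][cH:3][cH:4]1`. As drawn, from left to right, this step is a retro-Diels-Alder loss of an alkyne from a 7-oxanorbornadiene to a furan.

Reading the left side: C2 and C4 are the two bridgehead carbons, and the oxygen links them directly. C3 and C8 form a second bridge, with a double bond between them. C7 and C9 form the third bridge, also double bonded. C7 carries the difluorophenyl group and C9 carries the cyano group. C2-C7 and C4-C9 break. C9-C7 then goes to a triple bond as drawn, with the difluorophenyl and cyano groups on its two ends. On the other side, C8-C3 drops to a single bond, C2-C8 and C3-C4 rise to double bonds, and the oxygen stays in the ring of the furan.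

The forecaster reasoned that the step would unmask a furan ring held inside the bicycle. It expected the gain from that furan to be opposed by the cost of making a triple bond. The forecaster judged that this balance would place the transition state near the midpoint of the path. The forecaster reasoned that in the forward cycloaddition the furan ends would bond sooner to C7 than to the cyano-bearing C9. Run in reverse, C4-C9 should then be the longer bond at the transition state and C2-C7 should trail it. The forecaster expected the difluorophenyl ring and the cyano group to ease the barrier somewhat. The forecaster concluded with one figure for the barrier, one length for each breaking bond and a central transition state.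

Now the calculation, energies to begin with: barriers are counted from the reactant at its lowest located minimum; unless something else is named they are given in electronic energy, in the gas phase, at ωB97M-V/def2-TZVP//B3LYP-D3(BJ)/def2-SVP. For the climb, the calculation gives a barrier of 39.8 kcal/mol in electronic energy above the reactant at its lowest located minimum at ωB97M-V/def2-TZVP//B3LYP-D3(BJ)/def2-SVP in the gas phase. The blind forecast of 27.0 kcal/mol for the barrier in electronic energy above the reactant at its lowest located minimum at ωB97M-V/def2-TZVP//B3LYP-D3(BJ)/def2-SVP in the gas phase came out 12.8 kcal/mol too low. The step as a whole carries an 18.5 kcal/mol reaction energy in electronic energy between the separate, relaxed molecules of the two sides at ωB97M-V/def2-TZVP//B3LYP-D3(BJ)/def2-SVP in the gas phase. The path has a single stage.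

On to geometry. The two breaking bonds start from C2-C7 at 1.56 Å at the reactant end of the path and C4-C9 at 1.56 Å. The optimised saddle point has C2-C7 at 2.06 Å at the transition state. The forecast of 2.15 Å for C2-C7 came out 0.09 Å too long, which counts as a hit. Its partner stands at C4-C9 at 2.27 Å. The forecast of 2.25 Å for C4-C9 came out 0.02 Å too short, which counts as a hit.

Next, how far the electrons have gone along; the bond orders are of Wiberg's kind, in the IAO basis and the charges are IAO charges, at B3LYP-D3(BJ)/def2-SVP. On the alkyne carbons, the charges pair up as C9 with a charge of -0.07 e at the reactant end of the path and C9 with a charge of -0.12 e at the transition state. The neighbour has C7 with a charge of 0.04 e at the reactant end of the path and C7 with a charge of -0.01 e at the transition state. The saddle point carries a C2-C7 bond order of 0.44 and a C4-C9 bond order of 0.31 in the breaking bonds. Around the furan carbons it shows a C2-C8 bond order of 1.27, a C3-C4 bond order of 1.33 and a C8-C3 bond order of 1.55. Between the alkyne carbons stands a C9-C7 bond order of 2.15.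

Last question, the place of the saddle point on the path. C2-C7 has made 54% of its change in bond order, and C4-C9 has made 67% of its change in bond order. On average the two breaking bonds stand at 60% of their change in bond order. The blind forecast that the transition state would be central does not hold: the saddle point is late.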